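Step to keep in mind: `CN(C)C(=O)[C:6]1=[CH:3][C@@H:4]([SiH3:1])[CH:9]=[CH:5]1>>CN(C)C(=O)[C:6]1=[CH:5][C@H:9]([SiH3:1])[CH:4]=[CH:3]1`.

On seeing the structures, the forecaster thought that the silyl group would leave C4 and attach to the neighbouring ring carbon C9.

As drawn, from left to right, this step is a [1,5]-sigmatropic shift of a silyl group around a cyclopentadiene ring.

Reading the drawing first: the ring has five atoms, C6, C3, C4, C9 and C5. C6 carries the dimethylamide group and C4 carries the silyl group. The drawing has double bonds C6-C3 and C9-C5 on the left, and C5-C6 and C4-C3 on the right. Si1-C4 breaks and Si1-C9 forms.

The forecaster reasoned that C4 and C9 stood symmetrically about C6, so that the shift should be degenerate. Reactant and product would then be the same compound in constitution. The transition state should be a bridged structure, with silicon spanning C4 and C9. The forecaster pictured silicon bound equally and weakly to both carbons, with the ring carbons sharing a delocalized system.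

For the barrier, the forecaster reasoned that a large, polarizable silicon with long, weak bonds to carbon would tolerate the bridging well. The forecaster judged that this would keep the barrier down. The dimethylamide group on C6 was thought to be remote from C4 and C9. It should conjugate with the diene and stabilise reactant and transition state by similar amounts. The forecaster expected a small effect on the barrier from it, perhaps a slight lowering. A figure for the barrier was guessed from these arguments.

For the geometry, the forecaster reasoned from a normal silicon-carbon single bond. Both partial bonds should be stretched beyond that normal value and should be nearly equal in length. The forecaster concluded that the degeneracy would place the transition state centrally along the path.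

Energies next. Unless something else is named, an energy here is an electronic energy at ωB97X-D/def2-TZVP on geometries from B3LYP-D3(BJ)/def2-SVP in the gas phase, and a barrier is counted from the minimum at the reactant end of the path.

The calculation gives the step a reaction energy of 0.0 kcal/mol in electronic energy between the minima at the two ends of the path at ωB97X-D/def2-TZVP//B3LYP-D3(BJ)/def2-SVP in the gas phase.

The climb itself comes out as a 13.2 kcal/mol barrier in electronic energy above the minimum at the reactant end of the path at ωB97X-D/def2-TZVP//B3LYP-D3(BJ)/def2-SVP in the gas phase.

The blind forecast of 15.0 kcal/mol for the barrier in electronic energy above the minimum at the reactant end of the path at ωB97X-D/def2-TZVP//B3LYP-D3(BJ)/def2-SVP in the gas phase was 1.8 kcal/mol too high, which counts as a hit.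

Now the geometry, starting from the bond that breaks. Silicon starts out on C4 with Si1-C4 at 1.92 Å at the reactant end of the path, and the optimised saddle structure has Si1-C4 at 2.16 Å at the transition state.

The forecast of 2.25 Å for Si1-C4 was 0.09 Å too long, which counts as a hit.

Over on the new bond, silicon sits on C9 in the product with Si1-C9 at 1.92 Å at the product end of the path, and the computed saddle structure has Si1-C9 at 2.16 Å at the transition state.

The forecast of 2.25 Å for Si1-C9 was 0.09 Å too long, which counts as a hit.

Si1-C9 at the transition state, 2.16 Å, and Si1-C4, 2.16 Å, are about the same.

Then the electrons. Charges are IAO charges and bond orders are Wiberg bond orders in the IAO basis, at B3LYP-D3(BJ)/def2-SVP.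

Silicon starts with a charge of 0.65 e on Si1 at the reactant end of the path and comes to a charge of 0.69 e on Si1 at the transition state. The departure carbon C4 starts with a charge of -0.35 e on C4 at the reactant end of the path and comes to a charge of -0.24 e on C4 at the transition state. The arrival carbon C9 starts with a charge of -0.16 e on C9 at the reactant end of the path and comes to a charge of -0.24 e on C9 at the transition state.

The ring bonds drawn double on the right show a bond order of 1.35 for C4-C3 and a bond order of 1.40 for C5-C6. Those drawn double on the left show a bond order of 1.36 for C9-C5 and a bond order of 1.40 for C6-C3.

The two bonds to silicon show a bond order of 0.42 for Si1-C9 and a bond order of 0.42 for Si1-C4. In terms of progress, Si1-C9 has made 50% of its change in bond order, and Si1-C4 has made 50% of its change in bond order. On average the two forming and breaking bonds stand at 50% of their change in bond order. The pair comes with a synchronicity of 1.00 at the transition state.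

Along the path the bonds change in one stage.

The blind forecast that the transition state would be central holds: the saddle point is central.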